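In `CC(C)[N:6]=[N+:1]=[N-:8].FC(F)(F)OC[C:9]#[CH:5]>>CC(C)[n:6]1[n:1][n:8][c:9](COC(F)(F)F)[cH:5]1`, N6-C5 forms between the substituted nitrogen of the azide and the terminal carbon of the alkyne, N8-C9 forms between the terminal nitrogen of the azide and the substituted carbon of the alkyne, and no bond has to be broken outright. The azide is a chain of three nitrogens: N6 carries an isopropyl group, the middle atom N1 carries a formal positive charge, and the terminal atom N8 carries a formal negative charge. The alkyne is a terminal one: C5 carries a hydrogen, and C9 carries a methylene group, whose oxygen links it to a trifluoromethyl group. N6-N1 and N1-N8, drawn double in the azide, become ring bonds, and the triple bond C5-C9 becomes a ring bond as well. The product contains one new ring of five atoms, three of them nitrogen and two of them carbon. In that ring, N6 now bears C5 beside its isopropyl group, and N8 now bears C9, the carbon with the methylene group. 37 reactions that we have computed ourselves make up a card (a summary in numbers, counted over reactions of one class) of this reaction's class: each is, as drawn, a 1,3-dipolar cycloaddition of an azide to an alkyne; they all pair an azide with a terminal alkyne; of each the card counts the path that bonds the substituted carbon of the alkyne to the terminal nitrogen of the azide. Among the card's reactions the group on the azide's nitrogen and the group on the methylene carbon beside a terminal triple bond change; that is all in which they differ as drawn. At ωB97M-V/def2-TZVP//B3LYP-D3(BJ)/def2-SVP in the gas phase, all energies are electronic; a barrier counts from the separated molecules. From 17.6 kcal/mol to 20.5 kcal/mol run the middle eight tenths of the card's barriers; the median of all is 19.4 kcal/mol. For a member left out, the estimate by the others' median lies 0.8 kcal/mol from its calculated barrier on the mean; it comes within two kcal/mol for 89% of the members. For this reaction the estimate, the median of the other members, is 19.4 kcal/mol. Computed, this reaction's barrier comes to 16.5 kcal/mol. The range of eight in ten of the card's barriers has this one under its lower end. At 2.9 kcal/mol too high, the estimate's miss is larger than the card's mean error of 0.8 kcal/mol. At the saddle point, eight of ten of the card's reactions show N6-C5 at 2.15 Å to 2.21 Å; estimate 2.18 Å, calculation 2.13 Å; eight of ten of the card's reactions show N8-C9 at 2.17 Å to 2.24 Å; estimate 2.20 Å, calculation 2.25 Å. In the calculation N8-C9 is the longer of the two forming bonds; the estimate has them equally long to within 0.03 Å.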